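Start with what sits on the reacting atoms. In the nitrile oxide `Cl[C:2]#[N+:7][O-:9]`, the carbon C2 bears a chlorine atom, the formal plus charge stands on N7 and the formal minus charge on O9. In the nitrile `FC(F)(F)Oc1ccc([C:3]#[N:6])cc1`, the cyano carbon C3 bears a benzene ring, and the para position of that ring has a trifluoromethoxy group. The whole step as drawn is `Cl[C:2]#[N+:7][O-:9].FC(F)(F)Oc1ccc([C:3]#[N:6])cc1>>FC(F)(F)Oc1ccc(-[c:3]2[o:9][n:7][c:2](Cl)[n:6]2)cc1`.

The step drawn here, read from left to right, is a 1,3-dipolar cycloaddition of a nitrile oxide to a cyano group.

The left side is two separate neutral molecules, the small one with four non-hydrogen atoms, and the right side is the single molecule `FC(F)(F)Oc1ccc(-[c:3]2[o:9][n:7][c:2](Cl)[n:6]2)cc1`, which holds every atom of both. On the product side, C2-N6 forms between the chlorine-bearing carbon and the cyano nitrogen. O9-C3 forms between the oxide oxygen and the cyano carbon. Those are the two new bonds, and no atom leaves either molecule. C2-N7 and N6-C3 are triple bonds on the left, and each is a double bond in a Kekulé drawing of the product. The new ring has five atoms, in the sequence C3, O9, N7, C2, N6, and its two carbons are separated by N6. The chlorine atom and the substituted benzene ring sit on those two carbons. The product has no formal charges, whereas the nitrile oxide as drawn has one plus and one minus.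

Each reaction energy is the difference between the separate, relaxed molecules of the two sides: what the product side has, less what the reactant side has; the class is one in which two molecules become one; a single level serves throughout, B3LYP-D3(BJ)/def2-SVP in the gas phase, for geometries and harmonic frequencies too; 298.15 K, every species an ideal gas at 1 atm. This step has an electronic reaction energy of -66.2 kcal/mol; in free energy it stands at -46.8 kcal/mol: a correction of +19.4 kcal/mol. +17.1 kcal/mol is the entropy term by itself: two freely moving molecules have become one, which trades translation and rotation for vibration; zero-point energy and thermal enthalpy make up the other +2.3 kcal/mol of the correction. For the 22,021 computed steps of whatever class in which two molecules become one, the largest with 28 non-hydrogen atoms, around a median of +18.1 kcal/mol, four in five of the corrections lie from +16.1 kcal/mol to +19.7 kcal/mol; where no class is known, add 18.1 kcal/mol to the electronic reaction energy and keep a margin of 2.0 kcal/mol. The margin is too narrow for some kinds of joining, though, whose correction is only about 15 kcal/mol. The 66 steps counted for this class have their median correction at +17.4 kcal/mol, and four in five of the corrections lie between +16.2 kcal/mol and +18.4 kcal/mol; the step told here stands over that range. The class's rule gives a further step's reaction energy in free energy as its electronic reaction energy plus 17.4 kcal/mol, give or take 1.2 kcal/mol (how far that range reaches from its median); what the margin covers is the correction's spread, not the error of a reaction energy. For this step the count of molecules alone leads to -48.1 kcal/mol, the calculation to -46.8 kcal/mol: a gap of 1.3 kcal/mol, inside the count's margin of 2.0 kcal/mol. With the class known, -66.2 kcal/mol plus 17.4 kcal/mol comes to -48.8 kcal/mol, which leaves 2.0 kcal/mol to the computed -46.8 kcal/mol, outside the class's margin of 1.2 kcal/mol; here the coarser rule comes nearer.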